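Exam question: in the rearrangement drawn below, which has come furthest at the transition state, the bond between the ether oxygen and the allyl methylene carbon, or the new bond from the terminal alkene carbon to the ring carbon next to the ether-bearing carbon?

`CC[c:5]1[cH:13][cH:9][cH:7][c:8]([O:4][CH2:1][CH:12]=[CH2:2])[cH:10]1>>CC[C:5]1=[CH:10][C:8](=[O:4])[C@@H:7]([CH2:2][CH:12]=[CH2:1])[CH:9]=[CH:13]1`

Model answer. The reactant is an allyl aryl ether with an ethyl group on the benzene ring, and the product is a cyclohexadienone that bears the allyl group on the ring carbon beside the carbonyl group. C7-C2 forms and O4-C1 breaks.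

The Wiberg bond orders (IAO basis, at B3LYP-D3(BJ)/def2-SVP) of the bonds that change, each at the reactant end of the path, at the transition state and at the product end: C7-C2 0.00, 0.37, 0.94; O4-C1 0.95, 0.30, 0.01; C8-O4 1.06, 1.44, 1.78; C1-C12 1.02, 1.51, 1.96; C7-C8 1.34, 1.17, 0.95; C12-C2 1.97, 1.43, 1.03; C7-C9 1.47, 1.26, 1.03; C9-C13 1.41, 1.59, 1.82; C13-C5 1.42, 1.25, 1.10; C5-C10 1.39, 1.56, 1.70.

O4-C1 joins the ether oxygen to the methylene carbon of the allyl group, and C7-C2 joins a ring carbon to the far end of the allyl group; among the bonds that form or break the one furthest along at the transition state is O4-C1, which breaks, at 69% of its change in bond order; the one least far along is C7-C2, which forms, at 39%. A synchronicity of 1 would mean that the bonds that form or break (C7-C2 and O4-C1) have all gone through the same share of their change in bond order at the transition state; it is 0.73, and the bonds that only change their order are not counted in it.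

The IAO charges on the labelled atoms, at B3LYP-D3(BJ)/def2-SVP, in e, again at the reactant end of the path, the transition state and the product end: C7 -0.18, -0.16, -0.15; C8 0.20, 0.27, 0.35; O4 -0.33, -0.45, -0.42; C1 -0.04, -0.15, -0.29; C12 -0.13, -0.16, -0.11; C2 -0.29, -0.20, -0.22; C9 -0.13, -0.13, -0.10; C13 -0.17, -0.16, -0.16; C5 0.03, 0.03, 0.05; C10 -0.22, -0.20, -0.21.

O4 is the ether oxygen of the reactant and the carbonyl oxygen of the product, and C1 is the allyl carbon bonded to it in the reactant; the two largest shifts toward negative charge among the labelled atoms on the way to the transition state are O4's and C1's: 0.12 e and 0.11 e. About half of the shift in charge on the labelled atoms is done by the transition state. Added up over the changing bonds that end at one atom, the Wiberg orders at the reactant end of the path, at the transition state and at the product end come to: O4 (O4-C1 and C8-O4): 2.01, 1.74, 1.79, at the transition state neither lowest nor highest by as much as 0.10; C1 (O4-C1 and C1-C12): 1.97, 1.81, 1.97, lowest at the transition state.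

For the chair-shaped transition state, in which C7, C8, O4, C1, C12 and C2 form the six-membered ring, the calculation gives a 39.4 kcal/mol barrier in electronic energy above the reactant at its lowest located minimum at ωB97M-V/def2-TZVP//B3LYP-D3(BJ)/def2-SVP in the gas phase.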